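I start with the bonds. The ring of `Br[c:1]1[cH:4][cH:6]o[cH:9]1` has to take up the alkene of `[CH2:8]=[C:2](C)C(C)=O`. C6 and C9 are the two ring carbons next to oxygen. C2 and C8 are the alkene ends: C2 carries the acetyl and the methyl group, and C8 is the methylene end. Two new carbon-carbon bonds must form, one at C6 and one at C9. No bond breaks outright. C2-C8 drops to a single bond. C6-C4 and C1-C9 drop to single bonds as well, and C4-C1 rises to a double bond. The bromine stays on C1.

Now the fork. The alkene can be joined in two ways. In the meta pairing C6-C8 and C9-C2 form: `Br[c:1]1[cH:4][cH:6]o[cH:9]1.CC(=O)[C:2](C)=[CH2:8]>>CC(=O)[C@:2]1(C)[C@H:9]2O[C@H:6]([CH:4]=[C:1]2Br)[CH2:8]1`. In the para pairing C6-C2 and C9-C8 form: `Br[c:1]1[cH:4][cH:6]o[cH:9]1.CC(=O)[C:2](C)=[CH2:8]>>CC(=O)[C@:2]1(C)[C@H:6]2O[C@H:9]([C:1](Br)=[CH:4]2)[CH2:8]1`. Each pairing also goes by two names, endo and exo, with the same bonds. That gives me four paths. Endo meta ends at `CC(=O)[C@@]1(C)C[C@H]2C=C(Br)[C@@H]1O2`, endo para at `CC(=O)[C@@]1(C)C[C@@H]2O[C@H]1C=C2Br`, exo para at `CC(=O)[C@@]1(C)C[C@H]2O[C@@H]1C=C2Br` and exo meta at `CC(=O)[C@]1(C)C[C@H]2C=C(Br)[C@@H]1O2`. At each transition state the reacting atoms form a ring of six atoms, and the acetyl carbonyl group lies s-cis to the reacting C2-C8 double bond in all four.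

The charges are IAO charges and the bond orders are of Wiberg's kind, in the IAO basis, at B3LYP-D3(BJ)/def2-SVP. I have three questions. How far have the new bonds come at each transition state? How high is each barrier? Does either the pairing or the endo and exo name separate the paths? Unless something else is named, an energy here is an electronic energy at ωB97M-V/def2-TZVP on geometries from B3LYP-D3(BJ)/def2-SVP in the gas phase, and a barrier is counted from the separated molecules.

I walk the paths one at a time. Endo meta comes up now, with C6-C8 and C9-C2 forming. On average the two forming bonds stand at 42% of their change in bond order at the transition state of the endo meta path. For its height I write down a barrier on the endo meta path of 19.8 kcal/mol in electronic energy above the separated molecules at ωB97M-V/def2-TZVP//B3LYP-D3(BJ)/def2-SVP in the gas phase. Endo para forms C6-C2 and C9-C8. On average the two forming bonds stand at 41% of their change in bond order at the transition state of the endo para path. The calculation arrives at a barrier on the endo para path of 19.2 kcal/mol in electronic energy above the separated molecules at ωB97M-V/def2-TZVP//B3LYP-D3(BJ)/def2-SVP in the gas phase. Exo para forms C6-C2 and C9-C8 as well. On average the two forming bonds stand at 42% of their change in bond order at the transition state of the exo para path. For this one I note a barrier on the exo para path of 20.0 kcal/mol in electronic energy above the separated molecules at ωB97M-V/def2-TZVP//B3LYP-D3(BJ)/def2-SVP in the gas phase. Exo meta returns to C6-C8 and C9-C2. On average the two forming bonds stand at 42% of their change in bond order at the transition state of the exo meta path. Its height comes to a barrier on the exo meta path of 20.7 kcal/mol in electronic energy above the separated molecules at ωB97M-V/def2-TZVP//B3LYP-D3(BJ)/def2-SVP in the gas phase.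

Can I name one path from these heights? I set the two endo paths side by side. The barrier in electronic energy above the separated molecules at ωB97M-V/def2-TZVP//B3LYP-D3(BJ)/def2-SVP in the gas phase of the endo para path and that of the endo meta path lie 0.6 kcal/mol apart, which counts as about the same. The endo para path and the endo meta path lie too close to name a winner. Now the other neighbours. The barrier in electronic energy above the separated molecules at ωB97M-V/def2-TZVP//B3LYP-D3(BJ)/def2-SVP in the gas phase on the endo para path, 19.2 kcal/mol, and that on the exo para path, 20.0 kcal/mol, are about the same. The barrier in electronic energy above the separated molecules at ωB97M-V/def2-TZVP//B3LYP-D3(BJ)/def2-SVP in the gas phase on the exo meta path, 20.7 kcal/mol, and that on the endo meta path, 19.8 kcal/mol, are about the same. Over all four paths the calculation spans a range of 1.5 kcal/mol between the lowest and the highest value of the barrier in electronic energy above the separated molecules at ωB97M-V/def2-TZVP//B3LYP-D3(BJ)/def2-SVP in the gas phase in the series.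

What sets the transition states apart? I ask about position on the path. The transition state is central in all four paths. Which new bond has come further in each? At the transition state of the endo meta path, C9-C2 is less advanced than C6-C8, and C6-C8 is further along than C9-C2 at the transition state of the exo meta path. C9-C8 is further along than C6-C2 at the transition state of the endo para path, and at the transition state of the exo para path, C6-C2 is less advanced than C9-C8. How even are the two bonds? The meta pairing shows a synchronicity of 0.61 at the transition state of the endo meta path and a synchronicity of 0.66 at the transition state of the exo meta path. The para pairing shows a synchronicity of 0.60 at the transition state of the endo para path and a synchronicity of 0.63 at the transition state of the exo para path.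

What charge do the alkene ends carry? Endo meta has -0.25 e on C8 at the transition state of the endo meta path and -0.07 e on C2. Exo meta has -0.26 e on C8 at the transition state of the exo meta path and -0.06 e on C2. Endo para has -0.24 e on C8 at the transition state of the endo para path and -0.08 e on C2. Exo para has -0.25 e on C8 at the transition state of the exo para path and -0.07 e on C2.

I finish with the four products. In rising order of the reaction energy in electronic energy between the separate, relaxed molecules of the two sides at ωB97M-V/def2-TZVP//B3LYP-D3(BJ)/def2-SVP in the gas phase: the endo para path, -14.8 kcal/mol, and the endo meta path, -14.5 kcal/mol, about the same; the exo para path, -13.4 kcal/mol, and the exo meta path, -12.8 kcal/mol, about the same.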